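The isopropyl member: `CC(C)[S@@:9](=O)[O:4][C:5](C)(C)[C:3]#[CH:8]>>CC(C)[S:9](=O)([CH:8]=[C:3]=[C:5](C)C)=[O:4]`

The trifluoromethyl member: `C[C:5](C)([C:3]#[CH:8])[O:4][S@@:9](=O)C(F)(F)F>>C[C:5](C)=[C:3]=[CH:8][S:9](=O)(C(F)(F)F)=[O:4]`

One class holds both reactions shown: taken from left to right as drawn, either one is a [2,3] rearrangement of a propargyl sulfinate to an allenyl sulfone.

Same in both members, left-hand side: a terminal alkyne, with C8 carrying its hydrogen and triple-bonded to C3. C3 sits on C5, which also carries two methyl groups and O4. O4 links on to the sulfur S9, and S9 has one further oxygen, double-bonded. Right-hand side, again the same in both: a chain of C5, C3 and C8 joined by two double bonds, with the two methyl groups on C5 and the hydrogen on C8. C8 is bonded to S9, and S9 carries O4 and the other oxygen, each double-bonded. New on the right-hand side is the C8-S9 bond. Gone from the left-hand side is C5-O4. As drawn, C3-C5 rises to a double bond and O4-S9 rises to a double bond, while C8-C3 is a triple bond on the left and a double bond on the right. The one group changed between the members is the group on S9: isopropyl in the isopropyl member, trifluoromethyl in the trifluoromethyl member. On each side it sits directly on S9, itself one of the atoms whose bonds change.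

Right-hand side less left-hand side, taken between the reactant and the product, each at its lowest located minimum: that is either member's reaction energy; the same structures, those optimised at B3LYP-D3(BJ)/def2-SVP, are used at both levels; which member has the lower, that is the more negative, reaction energy is said only for differences above 1.0 kcal/mol; gas phase and electronic energy are common to the four reaction energies. The isopropyl member has a reaction energy of -1.5 kcal/mol at B3LYP-D3(BJ)/def2-SVP, the trifluoromethyl member one of -1.8 kcal/mol; neither is named as the lower, since 0.3 kcal/mol is too close to call. At ωB97M-V/def2-TZVP the reaction energy of the isopropyl member is -13.6 kcal/mol and that of the trifluoromethyl member -12.1 kcal/mol: a difference of 1.5 kcal/mol, and the isopropyl member lies lower. The difference, the trifluoromethyl member's reaction energy less the isopropyl member's, is itself a reaction energy: that of a formal exchange, the trifluoromethyl member's reaction run forwards and the isopropyl member's run backwards. The shifts from B3LYP-D3(BJ)/def2-SVP to ωB97M-V/def2-TZVP are -12.1 kcal/mol (the isopropyl member) and -10.3 kcal/mol (the trifluoromethyl member); the difference reads -0.3 kcal/mol at B3LYP-D3(BJ)/def2-SVP and +1.5 kcal/mol at ωB97M-V/def2-TZVP and so changes by 1.8 kcal/mol. Within the class (41 counted pairs from 35 reactions), one reaction energy shifts by 12.5 kcal/mol and a pair's difference by 0.4 kcal/mol (median sizes); in eight pairs out of ten the difference changes by 1.2 kcal/mol at most; ranking is possible at B3LYP-D3(BJ)/def2-SVP for 13 pairs: at ωB97M-V/def2-TZVP the ranking comes out the same in 8, opposite in none, too close to call in 5; this pair was itself counted for the class. For a pair of the class that was not counted, carry the difference at B3LYP-D3(BJ)/def2-SVP over unchanged; eight times out of ten the difference at ωB97M-V/def2-TZVP lies within 1.2 kcal/mol of that; of the 13 ranked pairs the ranking survives in 8; a difference changes by 0.4 kcal/mol in the median, a reaction energy on its own shifts by 12.5 kcal/mol: at least twice as much; what is measured is the change of level, not the error of either level. For this pair the rule is off by 1.8 kcal/mol, a miss outside the 1.2 kcal/mol that covers eight pairs in ten; at B3LYP-D3(BJ)/def2-SVP no lower member can be named, while at ωB97M-V/def2-TZVP the isopropyl member lies lower.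

How often such an estimate holds was counted on some computed cases of the class; for further cases it may hold less often.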